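Which bonds have to be made and broken in `CN(C)C(=O)[C:4]1=[CH:7]CCC[C@H:5]1[N:3]=[N+:6]=[N-:8]>>CN(C)C(=O)[C:4]1=[CH:5]CCC[C@@H:7]1[N:8]=[N+:6]=[N-:3]`? N8-C7 forms and N3-C5 breaks. The step drawn here, read from left to right, is a [3,3]-sigmatropic shift of an allylic azide (Winstein rearrangement). The two sides of this step are mirror images of one molecule, which a drawing without stereo marks does not show: the step is degenerate. What is the reactant? It is a cyclohexene ring of six carbons whose double bond joins C4 and C7. C4 carries the dimethylamide group, and C7 carries one hydrogen. Bonded to C4 is C5, which holds one hydrogen and the azide group, and three methylene groups link C5 to C7. How does the azide chain run? You read it from C5 as N3, then the central N6 with its positive formal charge, then the terminal N8 with its negative formal charge. And what do you see in the product? C4-C7 drops to a single bond and C5-C4 rises to a double bond. C7 holds its hydrogen and the azide group through N8, while N3 stands at the free end of the chain and bears the negative formal charge. C5 is an alkene carbon with one hydrogen. Nothing was optimised in a solvent model: the gas-phase geometries are kept, and the energy in such a model is computed on them as they are; every barrier here is an electronic energy at B3LYP-D3(BJ)/def2-SVP; the zero of every barrier is the reactant at its lowest located minimum. This step has a barrier of 26.3 kcal/mol in the gas phase and one of 25.4 kcal/mol in a conductor-like polarizable continuum model of toluene, and the shift is -0.9 kcal/mol. Looking at all 140 counted steps of this class, the median shift of the barrier is -0.9 kcal/mol; eight of ten lie between -1.4 kcal/mol and -0.4 kcal/mol; this step, itself not counted, lies within that span; this step carries the note above, and most steps with such a note were left out of such counts. If a further step of this class is in question, the estimate of the barrier in the conductor-like model of toluene is the value in the gas phase less 0.9 kcal/mol, the margin being 0.5 kcal/mol (so far does the span reach from its median); what the margin covers is the shift's spread among the counted steps, not a model's error; at 0.5 kcal/mol the margin is over half of the median's 0.9 kcal/mol: the rule says which way the barrier shifts rather than how far. Put to this step, the rule gives 26.3 kcal/mol less 0.9 kcal/mol, or 25.4 kcal/mol: to the tenth the barrier computed in the conductor-like model of toluene; with nothing taken off the gap would be 0.9 kcal/mol.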